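Student: What barrier does the hydrogen face in `CC(C)[C:3](=[CH:4]/[CH:2]=[CH2:1])/[CH:11]=[CH:7]\[CH3:5]>>CC(C)[C:3](/[CH:4]=[CH:2]\[CH3:1])=[CH:11]/[CH:7]=[CH2:5]`, and what does the transition state look like?

Tutor: The forecaster thought of one hydrogen travelling the length of a conjugated triene. Let us read the structures in the same spirit, with the drawing alone. H5 sits on C5, a methyl carbon joined to C7. C1 is the methylene end of the chain, joined to C2. The chain runs C5, C7, C11, C3, C4, C2, C1, seven carbons long, and an isopropyl group stands on C3. In the reactant the double bonds are C7-C11, C3-C4 and C2-C1. H5-C5 breaks and H5-C1 forms. C5-C7, C11-C3 and C4-C2 each rise to a double bond, while C7-C11, C3-C4 and C2-C1 each drop to a single bond.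

The forecaster reasoned that the product was the same molecule with the two arms of the triene exchanged. It concluded that the transition state would have to sit midway between reactant and product. The position was therefore expected to be central. The forecaster pictured H5 shared equally between C1 and C5. Both partial bonds would be stretched beyond a normal carbon-hydrogen bond. The forecaster expected one common length for the two of them across the coiled chain.

For the barrier, the forecaster argued that the orbital topology would allow the shift. A coiled, helical transition state should bear the geometry that the shift demands. The cost should come from partly breaking a strong carbon-hydrogen bond. The developing bond would repay that only in part. Coiling the triene should add to the bill. The forecaster concluded with one figure for the electronic barrier.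

Those are the expectations. Now we turn to the calculation, beginning with what the step is.

The step drawn here, read from left to right, is a [1,7]-sigmatropic hydrogen shift.

The molecules on the two sides of this step are the same, though atoms have changed places: the step is degenerate.

Where does the hydrogen stand on its way across? The path passes a saddle point with a single imaginary frequency of 1489i cm-1. Take the bond that breaks. C5 holds H5 with an H5-C5 distance of 1.11 Å at the reactant end of the path. The optimised structure then has an H5-C5 distance of 1.38 Å at the transition state. The forecast of 1.43 Å for H5-C5 turned out 0.05 Å too long, which counts as a hit.

Now the bond that forms, at the other end of the chain. C1 holds the former H5 with an H5-C1 distance of 1.11 Å at the product end of the path. At the saddle point the calculation has an H5-C1 distance of 1.37 Å at the transition state. The forecast of 1.43 Å for H5-C1 turned out 0.06 Å too long, which counts as a hit. H5-C1 at the transition state, 1.37 Å, and H5-C5, 1.38 Å, are about the same.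

Lengths are one measure, and bond orders and charges are the next. Charges are IAO charges and bond orders are Wiberg bond orders in the IAO basis, at B3LYP-D3(BJ)/def2-SVP. How far has each bond come? The two bonds to H5 show an H5-C1 bond order of 0.46 at the transition state and an H5-C5 bond order of 0.45. The chain bonds drawn single in the reactant show a C5-C7 bond order of 1.37, a C11-C3 bond order of 1.38 and a C4-C2 bond order of 1.45. Those drawn double in the reactant show a C7-C11 bond order of 1.46, a C3-C4 bond order of 1.39 and a C2-C1 bond order of 1.37.

Back to the two bonds to H5. H5-C1 stands at 49% of its change in bond order, and H5-C5 stands at 52% of its change in bond order. On average the two forming and breaking bonds stand at 51% of their change in bond order. The blind forecast that the transition state would be central holds: the transition state is central. At the transition state, H5-C5 and H5-C1 are about equally far along. The motion across the saddle point tells the same way of counting a second time: of the stretching of the two forming and breaking bonds in the imaginary mode, H5-C1 makes up 50%, and of the stretching of the two forming and breaking bonds in the imaginary mode, H5-C5 makes up 50%.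

Next come the charges on H5, C5 and C1. H5 has a charge of 0.14 e on H5 at the reactant end of the path, then a charge of 0.16 e on H5 at the transition state. C5 has a charge of -0.39 e on C5 at the reactant end of the path, then a charge of -0.34 e on C5 at the transition state. C1 has a charge of -0.29 e on C1 at the reactant end of the path, then a charge of -0.34 e on C1 at the transition state.

What remains is the height of the climb to that saddle point. Unless something else is named, an energy here is an electronic energy at ωB97M-V/def2-TZVP on geometries from B3LYP-D3(BJ)/def2-SVP in the gas phase and a barrier is counted from the reactant at its lowest located minimum. Between the two sides of the step the calculation gives a 0.0 kcal/mol reaction energy at ωB97M-V/def2-TZVP//B3LYP-D3(BJ)/def2-SVP in the gas phase, in electronic energy, between the reactant and the product, each at its lowest located minimum. A continuum medium comes next. At B3LYP-D3(BJ)/def2-SVP, in electronic energy, the SMD (solvation model based on density) continuum model of acetonitrile in place of the gas phase moves the barrier, counted from the reactant at its lowest located minimum, by 0.1 kcal/mol: the two values count as about the same. Then the functionals and basis sets. Level after level on the same structures (the saddle point and the minima on both sides, from B3LYP-D3(BJ)/def2-SVP), the barrier in electronic energy above the reactant at its lowest located minimum in the gas phase reads 21.8 kcal/mol at B3LYP-D3(BJ)/def2-SVP, 24.3 kcal/mol at B3LYP/6-31G(d), 26.9 kcal/mol at ωB97X-D/6-311+G(d,p), 25.1 kcal/mol at ωB97X-D/def2-SVP and 29.5 kcal/mol at ωB97M-V/def2-TZVP. The blind forecast of 23.0 kcal/mol for the barrier in electronic energy above the reactant at its lowest located minimum at ωB97M-V/def2-TZVP//B3LYP-D3(BJ)/def2-SVP in the gas phase turned out 6.5 kcal/mol too low.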